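The bonds that have to be made and broken are read from the labelled reaction `CC[n:2]1[n:5][n:8][c:7](-c2ccccc2)[n:3]1>>CC[N-:2][N+:3]#[C:7]c1ccccc1.[N:5]#[N:8]`. As drawn, from left to right, this step is a loss of dinitrogen from a 2,5-disubstituted tetrazole to a nitrile imine. The reactant `CC[n:2]1[n:5][n:8][c:7](-c2ccccc2)[n:3]1` carries a tetrazole ring of five atoms, four nitrogens and one carbon; going round it, the atoms run N2, N5, N8, C7, N3 and back to N2. The ethyl group is attached to N2 through its methylene carbon, and the phenyl group is attached to C7, so the two substituents stand on ring atoms that are both bonded to N3. N3, N5 and N8 bear no substituent and no hydrogen, and the reactant as drawn has no formal charge. Two bonds break, C7-N8 and N2-N5. They are the two ring bonds that attach the N5 and N8 pair to the rest of the ring, so the ring opens at two places and that pair leaves as a separate molecule. No bond forms between atoms that are apart in the reactant. The ring bonds C7-N3 and N5-N8 remain, and each is drawn as a triple bond in the products. The larger product `CC[N-:2][N+:3]#[C:7]c1ccccc1` is an open chain in which C7 bears the phenyl group and a triple bond to N3, N3 carries a positive formal charge, and N2 carries a negative formal charge and the ethyl group. The smaller product is dinitrogen, `N#N`. Both barriers are electronic energies in the gas phase, counted from the minimum at the reactant end of the path, on geometries from B3LYP-D3(BJ)/def2-SVP. 50.8 kcal/mol at M06-2X/def2-TZVP, 52.0 kcal/mol at ωB97M-V/def2-TZVP: this step's barrier moves by +1.2 kcal/mol between the two. The class's own record, 55 steps computed alike: a median move of +1.3 kcal/mol, eight of ten from +1.0 kcal/mol to +1.5 kcal/mol: this step lies inside that span. A next step of this class computed alike: its barrier at M06-2X/def2-TZVP plus the class's median, give or take 0.3 kcal/mol, is what to expect at ωB97M-V/def2-TZVP: it held in eight of ten or more of these steps. For this step the sum is 52.1 kcal/mol and the barrier at ωB97M-V/def2-TZVP 52.0 kcal/mol: 0.1 kcal/mol apart, within the allowance; with nothing added the two barriers lie 1.2 kcal/mol apart; this step is itself among the 55 steps counted.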